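As someone who makes molecules, I look at the bonds to be made and broken in `C[C:4](C)=[C:6](N)/[CH:1]=[C:2](/C)N>>C[C:4]1(C)[C:6](N)=[CH:1][C:2]1(C)N`. Read from the drawing, C2-C4 forms, C6-C4 drops to a single bond, C2-C1 drops to a single bond, and C6-C1 rises to a double bond. C4 carries two methyl groups, C6 an amino group, C1 one hydrogen, and C2 a methyl group and an amino group. In the reactant these four carbons make an open chain, C4, C6, C1, C2, with a double bond at each end. The new bond ties the two ends of that chain to each other, so a four-membered ring closes, and the one double bond left in the product stands inside the ring, between C6 and C1. Nothing leaves and nothing comes in, so reactant and product are isomers.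

At the saddle point of this closure the reacting atoms form a ring of four atoms. That saddle point and the minima on both sides were optimised at B3LYP-D3(BJ)/def2-SVP, and every other level used here is a single point on those geometries. A barrier taken from a paper comes with a level beside it, and that leaves some plain questions. How high is this barrier? How far does the number differ from one level to another? What does the reaction energy come to at each level?

Barriers are counted from the minimum at the reactant end of the path; unless something else is named they are given in electronic energy, in the gas phase, at B3LYP-D3(BJ)/def2-SVP. The shifts come ahead of the barriers themselves.

In electronic energy in the gas phase, the change from B3LYP-D3(BJ)/def2-SVP to B3LYP/def2-SVP//B3LYP-D3(BJ)/def2-SVP raises the barrier, counted from the minimum at the reactant end of the path, by 1.6 kcal/mol. Now the second single point. In electronic energy in the gas phase, the change from B3LYP-D3(BJ)/def2-SVP to M06-2X/def2-TZVP//B3LYP-D3(BJ)/def2-SVP raises the barrier, counted from the minimum at the reactant end of the path, by 4.6 kcal/mol.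

Now the barriers themselves, starting from the geometry's own level. The barrier in electronic energy above the minimum at the reactant end of the path in the gas phase, always with the saddle point and the minima on both sides as optimised at B3LYP-D3(BJ)/def2-SVP, comes to 46.8 kcal/mol at B3LYP-D3(BJ)/def2-SVP, 48.4 kcal/mol at B3LYP/def2-SVP and 51.4 kcal/mol at M06-2X/def2-TZVP.

Now the reaction energies, in that same order. Closing the ring carries a 13.7 kcal/mol reaction energy in electronic energy between the minima at the two ends of the path at B3LYP-D3(BJ)/def2-SVP in the gas phase. The same closure carries a 15.1 kcal/mol reaction energy in electronic energy between the minima at the two ends of the path at B3LYP/def2-SVP//B3LYP-D3(BJ)/def2-SVP in the gas phase, and it carries a 12.6 kcal/mol reaction energy in electronic energy between the minima at the two ends of the path at M06-2X/def2-TZVP//B3LYP-D3(BJ)/def2-SVP in the gas phase.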